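`CC(=O)/[CH:4]=[N+:7](/C)[O-:6].COC(=O)OC[C:8]#[CH:1]`

Notes for later. Start from the ring that the reacting atoms form at the saddle point: five atoms, running C4, N7, O6, C8, C1, in the step `CC(=O)/[CH:4]=[N+:7](/C)[O-:6].COC(=O)OC[C:8]#[CH:1]>>COC(=O)OC[C:8]1=[CH:1][C@@H:4](C(C)=O)[N:7](C)[O:6]1`.

The step drawn here, read from left to right, is a 1,3-dipolar cycloaddition of a nitrone to an alkyne.

Reading the left side: in the nitrone, C4 carries a hydrogen and the carbonyl group with its methyl, and it is double-bonded to N7. N7 has a positive formal charge and carries a methyl group and O6, and O6 has a negative formal charge. In the alkyne, C1 is the terminal carbon with its hydrogen, and C8 carries the methylene group leading to the carbonate. Two bonds form, C4-C1 and O6-C8. C4-N7 drops to a single bond. C1-C8, a triple bond on the left, is a double bond on the right. The drawn product has a five-membered ring with no formal charges, and C4 is a stereocentre there. The saddle point has the s-trans shape at the carbonyl group on C4.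

The saddle point and the minima on both sides were optimised at B3LYP-D3(BJ)/def2-SVP, and the other levels are single points on those structures. So what is open? How high is this barrier at each level? How far does the number differ from one level to the next? And what do the same levels give for the reaction energy?

The setting, unless another is named: electronic energy, B3LYP-D3(BJ)/def2-SVP, the gas phase, with a barrier measured from the separated molecules.

The geometry's own level comes with a barrier of 4.0 kcal/mol at B3LYP-D3(BJ)/def2-SVP in the gas phase, in electronic energy, above the separated molecules. The single point that keeps the functional and changes the basis set gives a barrier of 9.1 kcal/mol at B3LYP-D3(BJ)/def2-TZVP//B3LYP-D3(BJ)/def2-SVP in the gas phase, in electronic energy, above the separated molecules. Staying with that basis set and changing the functional, the calculation has a barrier of 9.7 kcal/mol at M06-2X/def2-TZVP//B3LYP-D3(BJ)/def2-SVP in the gas phase, in electronic energy, above the separated molecules. The remaining single point changes both and comes out at a barrier of 9.4 kcal/mol at ωB97X-D/6-311+G(d,p)//B3LYP-D3(BJ)/def2-SVP in the gas phase, in electronic energy, above the separated molecules.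

Now the reaction energies, levels taken in the same sequence. The geometry's own level has a -50.9 kcal/mol reaction energy at B3LYP-D3(BJ)/def2-SVP in the gas phase, in electronic energy, between the separate, relaxed molecules of the two sides. Changing the basis set alone brings a -43.5 kcal/mol reaction energy at B3LYP-D3(BJ)/def2-TZVP//B3LYP-D3(BJ)/def2-SVP in the gas phase, in electronic energy, between the separate, relaxed molecules of the two sides. The second single point yields a -50.3 kcal/mol reaction energy at M06-2X/def2-TZVP//B3LYP-D3(BJ)/def2-SVP in the gas phase, in electronic energy, between the separate, relaxed molecules of the two sides. The third closes the series with a -51.2 kcal/mol reaction energy at ωB97X-D/6-311+G(d,p)//B3LYP-D3(BJ)/def2-SVP in the gas phase, in electronic energy, between the separate, relaxed molecules of the two sides.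

Last come the shifts in the barrier, each against the geometry's own level. For the basis-set change, set against B3LYP-D3(BJ)/def2-SVP, B3LYP-D3(BJ)/def2-TZVP//B3LYP-D3(BJ)/def2-SVP raises the barrier, counted from the separated molecules, by 5.1 kcal/mol; both barriers are in electronic energy in the gas phase. Next in the series, set against B3LYP-D3(BJ)/def2-SVP, M06-2X/def2-TZVP//B3LYP-D3(BJ)/def2-SVP raises the barrier, counted from the separated molecules, by 5.7 kcal/mol; both barriers are in electronic energy in the gas phase. And for the third single point, set against B3LYP-D3(BJ)/def2-SVP, ωB97X-D/6-311+G(d,p)//B3LYP-D3(BJ)/def2-SVP raises the barrier, counted from the separated molecules, by 5.4 kcal/mol; both barriers are in electronic energy in the gas phase.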